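`CC/[CH:3]=[CH:7]/[CH2:1][B:5](F)F`

I start with what is drawn. B5 carries two fluorines and sits on C1, a methylene end. C1 is joined to C7, C7 is doubly bonded to C3, and C3 carries the ethyl group. The reaction is `CC/[CH:3]=[CH:7]/[CH2:1][B:5](F)F>>CC[C@@H:3]([CH:7]=[CH2:1])[B:5](F)F`. B5-C1 breaks and B5-C3 forms. C1-C7 rises to a double bond and C7-C3 drops to a single bond. As drawn, from left to right, this step is a 1,3-borotropic shift of an allylboron compound.

How high should this go? The forecaster pictured boron bridging C1 and C3 at the saddle point. It reasoned that the empty orbital on boron would make this migration easy. The forecaster reasoned that the two fluorines would donate lone-pair density into that orbital. That should weaken its contact with the alkene and raise the barrier. The ethyl group on C3 should raise it further.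

Now the two ends. The internal disubstituted alkene becomes a terminal monosubstituted one. Boron moves from a primary carbon to a secondary one. The forecaster judged that losing alkene substitution would cost energy. The secondary carbon-boron bond should gain little over the primary one. The step should therefore be uphill, with the linear isomer the more stable.

I need an energy scale now. Energies are given in electronic energy at ωB97M-V/def2-TZVP//B3LYP-D3(BJ)/def2-SVP in the gas phase and a barrier is counted from the reactant at its lowest located minimum, unless something else is named. I begin with the bare climb, and the calculation gives a 31.7 kcal/mol barrier at ωB97M-V/def2-TZVP//B3LYP-D3(BJ)/def2-SVP in the gas phase, in electronic energy, above the reactant at its lowest located minimum. The blind forecast of 24.0 kcal/mol for the barrier in electronic energy above the reactant at its lowest located minimum at ωB97M-V/def2-TZVP//B3LYP-D3(BJ)/def2-SVP in the gas phase came out 7.7 kcal/mol too low.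

I go on to zero-point energy. That brings me to a 31.2 kcal/mol barrier at ωB97M-V/def2-TZVP//B3LYP-D3(BJ)/def2-SVP in the gas phase, in electronic energy with zero-point energy, above the reactant at its lowest located minimum.

The enthalpy of activation is the heat that must go in at constant pressure to carry the reactant up to the saddle point. I find a 30.5 kcal/mol barrier at ωB97M-V/def2-TZVP//B3LYP-D3(BJ)/def2-SVP in the gas phase, in enthalpy, above the reactant at its lowest located minimum. At B3LYP-D3(BJ)/def2-SVP in the gas phase, enthalpy in place of electronic energy lowers the barrier, counted from the reactant at its lowest located minimum, by 1.2 kcal/mol.

Now free energy with harmonic modes. I write down a 33.6 kcal/mol barrier at ωB97M-V/def2-TZVP//B3LYP-D3(BJ)/def2-SVP in the gas phase, in free energy (harmonic, 1 atm), above the reactant at its lowest located minimum. I switch the standard state and note a 33.6 kcal/mol barrier at ωB97M-V/def2-TZVP//B3LYP-D3(BJ)/def2-SVP in the gas phase, in free energy (harmonic, 1 M), above the reactant at its lowest located minimum.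

I treat the low modes next. This gives a 32.6 kcal/mol barrier at ωB97M-V/def2-TZVP//B3LYP-D3(BJ)/def2-SVP in the gas phase, in free energy (low modes after Grimme, 1 atm), above the reactant at its lowest located minimum. I switch the standard state once more and settle on a 32.6 kcal/mol barrier at ωB97M-V/def2-TZVP//B3LYP-D3(BJ)/def2-SVP in the gas phase, in free energy (low modes after Grimme, 1 M), above the reactant at its lowest located minimum.

From where do I count? So far I have counted from the reactant at its lowest located minimum. The minimum at the reactant end of the path is a starting point of its own. From there I get a 31.4 kcal/mol barrier at ωB97M-V/def2-TZVP//B3LYP-D3(BJ)/def2-SVP in the gas phase, in electronic energy, above the minimum at the reactant end of the path.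

Where does the step lead? The path ends with a reaction energy of 2.8 kcal/mol at ωB97M-V/def2-TZVP//B3LYP-D3(BJ)/def2-SVP in the gas phase, in electronic energy, between the minima at the two ends of the path. I also note a reaction energy of 2.9 kcal/mol at ωB97M-V/def2-TZVP//B3LYP-D3(BJ)/def2-SVP in the gas phase, in electronic energy, between the reactant and the product, each at its lowest located minimum. The geometry level gives a reaction energy of 2.9 kcal/mol at B3LYP-D3(BJ)/def2-SVP in the gas phase, in electronic energy, between the minima at the two ends of the path. The blind forecast of 3.0 kcal/mol for the reaction energy in electronic energy between the reactant and the product, each at its lowest located minimum at ωB97M-V/def2-TZVP//B3LYP-D3(BJ)/def2-SVP in the gas phase came out 0.1 kcal/mol too high, which counts as a hit.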